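In `C[C:2]1([CH3:8])ON[C:9](=O)[NH:5]1` the carbon C2 carries the methyl carbon C8 and the ring nitrogen N5, and N5 is bonded in turn to the carbonyl carbon C9. In the product `[H]/[N:5]=[C:2](\C)ON[C:9](=O)[CH3:8]` the ring is open. C8-C9 forms, while C2-C8 breaks and N5-C9 breaks. C2-N5 rises to a double bond. The methyl carbon thus leaves C2 and arrives at C9, and the reacting atoms C2, C8, C9 and N5 form a ring of four atoms at the transition state. Which other reactions change the same bonds?

The members of the class share this much: C8-C9 forms, C2-C8 and N5-C9 break, and C2-N5 changes its bond order, from one reactant molecule, in the RGD1 data set, computed anew at B3LYP-D3(BJ)/def2-SVP. Nothing else is shared by rule. The numbers of the class are counted over 31 of the reactions of this class from the RGD1 data set that we have computed anew, each with a path of our own that joins its two ends.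

How near does such a collection come when it is asked for the barrier of one of its own? An energy needs its convention before that can be said: the level is ωB97M-V/def2-TZVP//B3LYP-D3(BJ)/def2-SVP in the gas phase and the energies are given in electronic energy, unless something else is named; a barrier is counted from the minimum at the reactant end of the path. The test of the card on itself yields a mean absolute error of 12.4 kcal/mol for the card's own estimate of the barrier in electronic energy (the median of the other members), each member left out in turn.

Where does the anchor lie? The collected barriers have a median barrier of the class of 84.1 kcal/mol in electronic energy above the minimum at the reactant end of the path. Beside it stands a median reaction energy of the class of 18.3 kcal/mol in electronic energy.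

What does that say for the ring opening of `CC1(C)NC(=O)NO1`? Here the class card's estimate of 84.1 kcal/mol for the barrier in electronic energy above the minimum at the reactant end of the path at ωB97M-V/def2-TZVP//B3LYP-D3(BJ)/def2-SVP in the gas phase, made without this reaction, came out 5.1 kcal/mol too low.

What does this reaction's own path cost, and where does it end? The calculation finds a barrier of 89.2 kcal/mol in electronic energy above the minimum at the reactant end of the path at ωB97M-V/def2-TZVP//B3LYP-D3(BJ)/def2-SVP in the gas phase. The product `[H]/N=C(\C)ONC(C)=O` is reached with a reaction energy of 9.6 kcal/mol in electronic energy between the minima at the two ends of the path at ωB97M-V/def2-TZVP//B3LYP-D3(BJ)/def2-SVP in the gas phase.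

How are the three bonds stretched where the energy peaks? The class offers a median C2-C8 length of 2.07 Å at the transition states of the class for the bond that the migrating carbon gives up. For the bond from nitrogen to the receiving carbon it spans the range between a 10th-percentile N5-C9 length of 1.50 Å and a 90th-percentile N5-C9 length of 1.89 Å. For the new bond it has a 10th-percentile C8-C9 length of 1.68 Å.

How do the card's lengths for this reaction stand against its own saddle point? The optimised structure has lengths of 2.15 Å for C8-C9 and 2.42 Å for C2-C8 and 1.52 Å for N5-C9 at the transition state. For the new bond, the class card's estimate of 1.95 Å for C8-C9 at the transition state, made without this reaction, came out 0.20 Å too short. For the bond from C2 to the methyl carbon, the class card's estimate of 2.07 Å for C2-C8 at the transition state, made without this reaction, came out 0.35 Å too short. For the bond at nitrogen, the class card's estimate of 1.60 Å for N5-C9 at the transition state, made without this reaction, came out 0.08 Å too long.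

Which of the two distances of the migrating carbon is the greater one? In the computed geometry, C8-C9 at the transition state, 2.15 Å, is shorter than C2-C8, 2.42 Å.

How far have the two breaking bonds come, one against the other? A word on the measure is needed: by bond order is meant the Wiberg bond order in the IAO basis, at B3LYP-D3(BJ)/def2-SVP. By that measure, at the transition state, C2-C8 is further along than N5-C9.

Where on the path between the two minima does this geometry lie? According to the calculation, the saddle point is central.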